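`[CH:4]#[N+:3][NH-:5].CC[C:2](C1CC1)=[O:8]`

The drawing puts one hydrogen on C4, one hydrogen on N5, and an ethyl group and a cyclopropyl group on C2: `[CH:4]#[N+:3][NH-:5].CC[C:2](C1CC1)=[O:8]>>CC[C@:2]1(C2CC2)[NH:5][N:3]=[CH:4][O:8]1`.

The step drawn here, read from left to right, is a 1,3-dipolar cycloaddition of a nitrile imine to a carbonyl group.

One molecule on the left is a chain of three heavy atoms, C4, N3 and N5, with the positive formal charge on N3 and the negative one on N5. Its partner is a ketone: C2 is the carbonyl carbon and O8 its oxygen. Two bonds form: N5-C2 joins the negative end of the chain to the carbonyl carbon, and C4-O8 joins the other end of the chain to the carbonyl oxygen. O8-C2 drops to a single bond. C4-N3, drawn triple on the left, stands double on the right, and the product carries no formal charges. The new ring of the product has five members: C2, N5, N3, C4 and O8. C2 ends up with four different partners, the ethyl group, the cyclopropyl group, N5 and O8, and the product is drawn with one defined configuration at that carbon.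

All barriers rest on electronic energies from B3LYP-D3(BJ)/def2-SVP; nothing was optimised in a solvent model: the gas-phase geometries are kept, and the energy in such a model is computed on them as they are; the zero of every barrier is the separated molecules. For this step the calculation gives a barrier of 9.0 kcal/mol in the gas phase and of 12.8 kcal/mol in a conductor-like polarizable continuum model of acetonitrile: a change of +3.8 kcal/mol. Among the steps counted for the class, 54 in all, this change of medium moves the barrier by +2.9 kcal/mol in the median; +1.8 kcal/mol to +4.0 kcal/mol covers eight of ten steps; this step belongs to those counted and lies within that span. Should a further step of the class come up, add 2.9 kcal/mol to the value in the gas phase, and the result estimates that step's barrier in the conductor-like model of acetonitrile, plus or minus 1.1 kcal/mol, the span's greatest distance from the median; the margin tells how well the one medium's barrier can stand in for the other's, nothing on the continuum model's accuracy. With this step's own numbers the rule reads 9.0 kcal/mol plus 2.9 kcal/mol, or 11.9 kcal/mol, beside 12.8 kcal/mol computed in the conductor-like model of acetonitrile; the gap, 0.9 kcal/mol, lies inside the margin; had nothing been added, 3.8 kcal/mol would lie between the two.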